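Start with what has to be made and broken in `c1ccc(O[C@@H:3]2[CH2:6][C:2](c3ccccc3)=[N:7]2)cc1>>c1ccc(O/[CH:3]=[N:7]\[C:2](c2ccccc2)=[CH2:6])cc1`: C6-C3 has to break, C6-C2 and N7-C3 each have to become double bonds, and C2-N7 has to become a single bond. The step drawn here, read from left to right, is a four-electron ring opening of a 1-azetine.

Now read the two sides slowly with me. What is the reactant? The reactant `c1ccc(O[C@@H:3]2[CH2:6][C:2](c3ccccc3)=[N:7]2)cc1` carries a four-membered ring of three carbons and one nitrogen, with one double bond in that ring. Walk round it and you meet C3, then C6, then C2, then N7, and N7 is joined back to C3. Which of these is the double bond? It is C2-N7, a carbon-nitrogen double bond.

And the other side? The product `[CH2:6]=[C:2](/[N:7]=[CH:3]\Oc1ccccc1)c1ccccc1` is an open chain, and you can read its backbone in a row: C6, C2, N7, C3. Compare the two drawings bond by bond. C6-C3 breaks, and it is the one bond of the step that does. Does any bond form between atoms that were unconnected? You will find none. The other three bonds join the same atoms on both sides: C6-C2 rises to a double bond, N7-C3 rises to a double bond, and C2-N7 drops to a single bond. So you go from one double bond among these four atoms to two, with a single bond between them.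

What does each reacting atom bear? C3 carries a phenoxy group, attached through its oxygen, and one hydrogen, and it keeps both in the product. C2 carries a phenyl group on both sides of the arrow. C6 is a methylene carbon in the ring, and in the product it is the methylene end of the chain, still with its two hydrogens. N7 carries no group at all: its only neighbours are C2 and C3. Does a hydrogen move anywhere? Count them on C3 and C6 and you see that none does.

A bond's progress is the share made of its change in Wiberg bond order from end to end of the path; the energies, electronic, in the gas phase, at B3LYP-D3(BJ)/def2-SVP, count from the minimum at the reactant end of the path. 36.7 kcal/mol is the barrier, -8.1 kcal/mol the reaction energy. At the saddle point C6-C3 measures 2.15 Å (bond order 0.50). There the breaking bond has come 50% of its way; in its class, 284 steps computed alike, the median is 46% and eight of ten lie between 44% and 50%: this step lies at the upper edge of that span, within a point of its end. Cut in two at their median reaction energy, -6.2 kcal/mol, these steps part so: the more downhill half has its saddle points at a median of 45%, the other half at 47%: in this class the bonds have come less far at the saddle points of the more downhill steps; this step is of the more downhill half. Beside two other classes computed alike, from the most downhill on, each with its median reaction energy and the median of how far the bonds have come at its saddle points: a 1,3-dipolar cycloaddition of an azomethine ylide to an alkene, 258 steps: -43.0 kcal/mol, 27%; a ring closure of an alpha-diazoimine to a 1,2,3-triazole, 54 steps: -22.4 kcal/mol, 20%; this step's class, 284 steps: -6.2 kcal/mol, 46%. A next step of this step's class has 4 points to allow for around the class's median: eight of ten or more of its steps keep within that; less far the more downhill that next step is.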